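In `[H]/[N:4]=[CH:5]/O.C=[C:1]=[CH:6][CH2:2]N>>C=[C:1](/[CH:6]=[CH:2]\N)[CH:5](O)[NH2:4]` the bonds to be made are C5-C1 and N4-H2, and the bond to be broken is C2-H2. What is called its class here: steps of two public data sets, computed anew, whose bonds form, break and change in order between the same elements and in the same pattern as this one's.

What are the two molecules? One is formimidic acid, `[H]/[N:4]=[CH:5]/O`: its one carbon, C5, is double-bonded to N4 and bears a hydroxyl group and a hydrogen, and N4 bears one hydrogen. The other is an allene with an amino group on its side chain, `C=[C:1]=[CH:6][CH2:2]N`. A methylene end is double-bonded to the central carbon C1, and C1 is double-bonded to C6. C6 bears one hydrogen and is single-bonded to C2, and C2 bears the amino group and two hydrogens, one of which is H2.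

What happens along the carbon chain? At C1 the new bond C5-C1 forms. C1-C6 drops to a single bond. C6-C2 rises to a double bond. The double bond between C1 and the methylene end stays as drawn.

What happens at the carbon-nitrogen double bond? C5-N4 drops to a single bond. H2 passes from C2 to N4: C2-H2 breaks and N4-H2 forms. The atoms C5, C1, C6, C2, H2 and N4 make up a ring of six atoms at the saddle point of this step.

What is new in the product, `C=[C:1](/[CH:6]=[CH:2]\N)[CH:5]([NH2:4])O`? The allene unit has given way to an open chain with two carbon-carbon double bonds. C5 now bears the hydroxyl group, a hydrogen, C1 and an amino group made from N4, which holds two hydrogens. C2 now bears its amino group and one hydrogen.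

Counted from the separated molecules: electronic energies, gas phase, geometries from B3LYP-D3(BJ)/def2-SVP throughout. From M06-2X/def2-TZVP to ωB97M-V/def2-TZVP this step's barrier goes from 36.4 kcal/mol to 37.5 kcal/mol: by +1.1 kcal/mol. In its class, 52 steps computed alike, the same change comes to +1.4 kcal/mol in the median and to between +0.3 kcal/mol and +2.1 kcal/mol in eight of ten: this step lies inside that span. For a next step of this class computed alike: add the class's median to the barrier at M06-2X/def2-TZVP and allow for 1.1 kcal/mol: in eight of ten or more of these steps the sum lay that near the barrier at ωB97M-V/def2-TZVP. For this step the sum is 37.8 kcal/mol and the barrier at ωB97M-V/def2-TZVP 37.5 kcal/mol: 0.3 kcal/mol apart, within the allowance; with nothing added the two barriers lie 1.1 kcal/mol apart; this step is one of the 52 steps counted.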